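Look at the drawing with me, and start with what sits on the reacting atoms: `COC(=O)CC[S:2]C.C=C[CH2:1][Br:7]>>C=C[CH2:1][S@+:2](C)CCC(=O)OC.[Br-:7]`. On the left, S2 carries a methyl group and a chain of two methylene groups that ends in the ester group. C1 is a methylene carbon, with Br7 on one side and a carbon-carbon double bond on the other. On the right, S2 carries three carbons and a formal positive charge, and Br7 stands alone as bromide.

The step drawn here, read from left to right, is a bimolecular alkylation of a sulfide by an alkyl halide to a sulfonium salt.

Which bonds change? S2-C1 forms and C1-Br7 breaks.

What would you have said from the structures alone? The forecaster reasoned that the sulfur would attack C1 from the side opposite Br7. It expected both bond changes to happen in one motion. A single smooth stage with no intermediate would follow from that picture. The forecaster reasoned that the sulfur would have to come in from a distance while the bromine would only need to stretch, so C1-Br7 should change before S2-C1. The forecaster expected the step to create separated charges, and it expected the product to lie near the complex or somewhat above it. The transition state should then stand toward the middle of the path. The forecaster thought the sulfur a moderately strong nucleophile. It expected the double bond next to C1 to stabilise the partial positive charge there, and it thought bromide a good leaving group in a polar medium. The forecaster inferred a figure for the barrier from these features.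

Now to the calculation. Unless something else is named, an energy here is an electronic energy at B3LYP-D3(BJ)/ma-def2-SVP (with p functions on hydrogen) in a conductor-like polarizable continuum model of acetonitrile, and a barrier is counted from the complex of the two partners; the geometries were optimised in that medium too. By bond order is meant the Wiberg bond order in the IAO basis.

Keep your eye on S2-C1 and C1-Br7: 26% into the stretch of the path in which the bonds change, the electronic energy at B3LYP-D3(BJ)/ma-def2-SVP (with p functions on hydrogen) in a conductor-like polarizable continuum model of acetonitrile stands at 7.5 kcal/mol above the complex of the two partners; S2-C1 is 2.87 Å long (bond order 0.12), C1-Br7 is 2.39 Å long (0.61).

Where does the transition state lie? The transition state lies at 47% of the stretch of the path in which the bonds change. The blind forecast that the transition state would be central holds: judged by how far the bond changes have come at the transition state, 46% on average (under 40% early, over 60% late), the transition state is central; the per cent of the stretch says where it lies on the way, which is another measure.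

How high is the barrier? In the calculation the step has a 17.6 kcal/mol barrier in electronic energy above the complex of the two partners at ωB97M-V/def2-TZVP//B3LYP-D3(BJ)/ma-def2-SVP (with p functions on hydrogen) in a conductor-like polarizable continuum model of acetonitrile. The path itself carries a 9.5 kcal/mol barrier in electronic energy above the complex of the two partners at B3LYP-D3(BJ)/ma-def2-SVP (with p functions on hydrogen) in a conductor-like polarizable continuum model of acetonitrile. The blind forecast of 20.0 kcal/mol for the barrier in electronic energy above the complex of the two partners at B3LYP-D3(BJ)/ma-def2-SVP (with p functions on hydrogen) in a conductor-like polarizable continuum model of acetonitrile was 10.5 kcal/mol too high.

Do the two bonds change together or one after the other? The blind forecast that C1-Br7 would change before S2-C1 along the path holds: along the path C1-Br7 changes before S2-C1. In numbers, C1-Br7 reaches half of its change at 39% of the stretch of the path in which the bonds change, and S2-C1 reaches half of its change at 63% of that stretch.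

Turning to the profile as a whole: the blind forecast that the path would run in one stage holds: the path runs in one stage.

Look again at S2-C1 and C1-Br7: 77% into the stretch of the path in which the bonds change, the electronic energy at B3LYP-D3(BJ)/ma-def2-SVP (with p functions on hydrogen) in a conductor-like polarizable continuum model of acetonitrile stands at 5.1 kcal/mol above the complex of the two partners; S2-C1 is 2.26 Å long (bond order 0.63), C1-Br7 is 2.95 Å long (0.11).

At 77% of that stretch the path is not yet at its end: the energy there lies 14.7 kcal/mol above the minimum at the product end of the path. The calculation gives a -9.6 kcal/mol reaction energy in electronic energy between the minima at the two ends of the path at B3LYP-D3(BJ)/ma-def2-SVP (with p functions on hydrogen) in a conductor-like polarizable continuum model of acetonitrile. The forecaster expected the product near the complex or somewhat above it, but at this level it lies lower than that.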